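On seeing `CC[C:6](C)=[N+:7]=[N-:8].c1coc([C:5]#[CH:3])n1>>CC[C@:6]1(C)[N:7]=[N:8][C:5](c2ncco2)=[CH:3]1`, the forecaster thought that the ethyl and methyl groups on C6 would push electron density into the diazo group and make C6 its nucleophilic end.

The step drawn here, read from left to right, is a 1,3-dipolar cycloaddition of a diazo compound to an alkyne.

Partner A is `CC[C:6](C)=[N+:7]=[N-:8]`, which bears C6, N7 and N8, and partner B is `[CH:3]#[C:5]c1ncco1`, which bears C3 and C5.

What must change can be read off the drawing. Two bonds must form, C6-C3 and N8-C5. C6-N7 drops to a single bond, and C3-C5, drawn triple in partner B, is drawn double in the product. In the product, `CC[C@@:6]1(C)[CH:3]=[C:5](c2ncco2)[N:8]=[N:7]1`, the atoms C6, N7, N8, C5 and C3 make up a ring of five atoms, with N7 and N8 side by side. C3 keeps its hydrogen, C5 keeps the oxazole ring, and C6 keeps its ethyl and methyl groups.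

Which end of the alkyne should C6 meet? The forecaster reasoned that the oxazole ring on C5 would draw electrons away through its imine-type nitrogen. It concluded that the terminal carbon C3 would be the more electrophilic site and the easier one to reach. C6 was thought to reach for C3 first, and N8 was expected to approach C5 more loosely. The forecaster inferred that the forming C6-C3 bond would be shorter than the forming N8-C5 bond.

Where on the path should the saddle point stand? The forecaster expected an easy and strongly exothermic addition. It reasoned that such a step would reach its transition state early, with both forming bonds still long. It guessed a figure for the barrier from that same ease.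

How high is the barrier, then? For the energies that come next, what follows is electronic energy at ωB97M-V/def2-TZVP on geometries from B3LYP-D3(BJ)/def2-SVP in the gas phase, with each barrier counted from the separated molecules, wherever nothing else is named. Several levels of theory can be set side by side on the same structures: with the saddle point and the minima on both sides kept as optimised at B3LYP-D3(BJ)/def2-SVP, the barrier in electronic energy above the separated molecules in the gas phase comes to 5.3 kcal/mol at B3LYP-D3(BJ)/def2-SVP, 7.8 kcal/mol at M06-2X/6-311+G(d,p), 7.4 kcal/mol at M06-2X/6-31G(d), 9.9 kcal/mol at M06-2X/def2-TZVP and 8.5 kcal/mol at ωB97M-V/def2-TZVP.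

As to the height, the blind forecast of 12.5 kcal/mol for the barrier in electronic energy above the separated molecules at ωB97M-V/def2-TZVP//B3LYP-D3(BJ)/def2-SVP in the gas phase lies 4.0 kcal/mol over the calculated value.

What does the climb cost each molecule? The electronic distortion energy of partner B at B3LYP-D3(BJ)/def2-SVP in the gas phase, 7.2 kcal/mol, is smaller than that of partner A, 12.5 kcal/mol. Set against that cost stands an electronic interaction energy of -14.4 kcal/mol between the two distorted partners at the transition state at B3LYP-D3(BJ)/def2-SVP in the gas phase. The reaction as a whole comes with a reaction energy of -63.3 kcal/mol at ωB97M-V/def2-TZVP//B3LYP-D3(BJ)/def2-SVP in the gas phase, in electronic energy, between the separate, relaxed molecules of the two sides.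

How many stages lie between the two ends? The path has a single stage.

What does the saddle point look like? Its reacting atoms form a ring of five atoms. The optimised structure has C6-C3 at 2.17 Å at the transition state.

The forecast of 2.28 Å for C6-C3 is 0.11 Å longer than the calculated value and counts as a hit.

The second new bond comes next, with N8-C5 at 2.53 Å.

The forecast of 2.58 Å for N8-C5 is 0.05 Å longer than the calculated value and counts as a hit.

The finished ring carries C6-C3 at 1.50 Å at the product end of the path and N8-C5 at 1.44 Å.

How far have the bonds come at the saddle point? Here the charges are IAO charges and the bond orders are of Wiberg's kind, in the IAO basis, at B3LYP-D3(BJ)/def2-SVP. The two new bonds carry a C6-C3 bond order of 0.32 at the transition state and an N8-C5 bond order of 0.17. The bonds of the starting molecules stand at a C6-N7 bond order of 1.27, a C3-C5 bond order of 2.51 and an N7-N8 bond order of 2.32. Measured along the path, C6-C3 has made 32% of its change in bond order, and N8-C5 has made 16% of its change in bond order. The two forming bonds have made 24% of their change in bond order on average.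

The blind forecast that the transition state would be early holds: this is an early transition state.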